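The bonds to break in `O=C[C@]1(c2ccccc2)C[C@H:5]2[CH:7]=[CH:9][C@@H:4]1[C:8](=O)[O:6]2>>O=[C:8]=[O:6].O=C[C@]1(c2ccccc2)C[CH:5]=[CH:7][CH:9]=[CH:4]1` are C4-C8 and C5-O6; O6-C8, C4-C9 and C7-C5 each rise to a double bond, and C9-C7 drops to a single bond. The step drawn here, read from left to right, is a retro-Diels-Alder loss of carbon dioxide from the bicyclic adduct of a 2-pyrone and an alkene.

Notes on the reactant, `O=C[C@]1(c2ccccc2)C[C@H:5]2[CH:7]=[CH:9][C@@H:4]1[C:8](=O)[O:6]2`. C4 and C5 are the two bridgeheads, and three bridges of two atoms each run between them. One bridge is C9 and C7, with a carbon-carbon double bond between them; C9 sits on C4 and C7 sits on C5. Another bridge is C8 and O6, with C8 on C4 and O6 on C5, and C8 also carries a carbonyl oxygen, so this bridge is a cyclic ester link. The remaining bridge has two unlabelled carbons: a quaternary carbon on C4 and a methylene carbon on C5. Any two bridges plus the bridgeheads make a six-membered ring.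

Now what the reacting atoms bear. C4 and C5 each carry one hydrogen. C4 is bonded to the quaternary carbon, and that carbon holds a phenyl group and an aldehyde group, so both groups stand right next to C4. C5 has the methylene carbon on that side, with its two hydrogens and no further group. So the two ends are unlike as drawn: the substituted side is at C4, the end of the carbon-carbon bond that breaks, and the unsubstituted side is at C5, the end of the carbon-oxygen bond that breaks.

Then the products. C8 leaves with O6 and the carbonyl oxygen as `O=[C:8]=[O:6]`, carbon dioxide; C8 goes from three neighbours to two, and O6 from two to one. What remains is `O=C[C@]1(c2ccccc2)C[CH:5]=[CH:7][CH:9]=[CH:4]1`, a six-membered carbocycle holding C4, C9, C7, C5, the methylene carbon and the quaternary carbon. Its double bonds are C4-C9 and C7-C5, with C9-C7 single between them, so the ring is a cyclohexadiene. C4 and C5 each go from four neighbours to three. The quaternary carbon keeps its phenyl and aldehyde groups and stands between C4 and the methylene carbon. The question for the path: how far have C4-C8 and C5-O6 come at the saddle point, and where does that place this step in its class?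

Counted from the minimum at the reactant end of the path, the energies are electronic, at B3LYP-D3(BJ)/def2-SVP in the gas phase; how far a bond has come is measured by the share made of its change in Wiberg bond order from end to end of the path. The barrier comes to 31.4 kcal/mol, the reaction energy to -10.1 kcal/mol. The saddle point has C4-C8 at 1.79 Å (bond order 0.59) and C5-O6 at 2.20 Å (bond order 0.26). There the two breaking bonds have come 54% of their way on the mean; in its class, 246 steps computed alike, the median is 54% and eight of ten lie between 53% and 55%: this step lies at that median. Up to a reaction energy of -9.5 kcal/mol, their median, these steps make up the more downhill half, with saddle points at a median of 54%; the other half at 54%: within a point of each other: in this class the two halves do not part; this step is of the more downhill half. Beside two other classes computed alike, from the most downhill on, each with its median reaction energy and the median of how far the bonds have come at its saddle points: 417 steps of the kind a 1,3-dipolar cycloaddition of an azimine to an alkyne: -50.3 kcal/mol, 30%; this step's own class, 246 steps: -9.5 kcal/mol, 54%; 218 steps of the kind a [1,5]-sigmatropic shift of a silyl group around a cyclopentadiene ring: +1.8 kcal/mol, 51%. In 0 of every 100 steps of this step's class the bond that stands in C4-C8's place is further along at the saddle point than the one in C5-O6's, in 100 the other way round; in 0 the two are level or no call can be made; in this step C5-O6 is the further along. A next step of this step's class has one point to allow for around the class's median: eight of ten or more of its steps keep within that.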